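Start with what is drawn. The reactant `[H]/N=[CH:1]/[CH:3]=[C:4](O)O` is a short chain: an imine nitrogen carrying its own hydrogen, then C1, which bears H1, then C3 with one hydrogen, then C4, which carries two hydroxyl groups. The nitrogen is doubly bonded to C1, and C3 is doubly bonded to C4. In the product `N=[C:1]=[CH:3][CH:4](O)O` the former H1 sits on C4, next to the two hydroxyl groups, and C1 stands between two double bonds, one to nitrogen and one to C3. So C1-H1 breaks and C4-H1 forms. C3-C1 rises to a double bond, and C4-C3 drops to a single bond. H1 travels from one end of the three-carbon unit to the other, and the reacting atoms C1, C3, C4 and H1 make up a ring of four atoms at the transition state.

What would one make of this from the drawings alone? The forecaster reasoned that a hydrogen passing over the middle carbon in a four-centred arrangement would be bound only weakly to both ends at once. It expected the cost to lie above that of ordinary tautomerisations, and it thought that the hydroxyl groups on C4 could not take the geometric penalty away. The forecaster judged the product to be less stable than the reactant, since a conjugated chain would be traded for a cumulated one. The transition state should then lie toward the product side, with H1 expected to be already detached from C1. The forecaster argued that the hydrogen would have to loosen from C1 before it could bind to C4, so the old bond should change ahead of the new one. It expected both changes to happen in a single passage, without any pause between them.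

Now the walk along the path. Two conventions come in here: energies are given in electronic energy at B3LYP-D3(BJ)/def2-SVP in the gas phase, unless something else is named, and a barrier is counted from the minimum at the reactant end of the path. Also, by bond order is meant the Wiberg bond order in the IAO basis.

Watch H1 and its two carbon neighbours on the reactant side of the top. 27% into the stretch of the path in which the bonds change, the electronic energy at B3LYP-D3(BJ)/def2-SVP in the gas phase stands at 66.5 kcal/mol above the minimum at the reactant end of the path; C4-H1 is 1.74 Å long (bond order 0.16), C1-H1 is 1.24 Å long (0.71).

Where does the top itself sit? The transition state lies at 45% of the stretch of the path in which the bonds change. On that question of position, the blind forecast that the transition state would be late does not hold: judged by how far the bond changes have come, the transition state is central.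

How high is it? For the path's own level the calculation finds a barrier in electronic energy above the minimum at the reactant end of the path at B3LYP-D3(BJ)/def2-SVP in the gas phase that comes to 71.5 kcal/mol. Single points on the same geometries yield a barrier in electronic energy above the minimum at the reactant end of the path at ωB97M-V/def2-TZVP//B3LYP-D3(BJ)/def2-SVP in the gas phase that comes to 73.6 kcal/mol. The blind forecast of 58.0 kcal/mol for the barrier in electronic energy above the minimum at the reactant end of the path at B3LYP-D3(BJ)/def2-SVP in the gas phase came out 13.5 kcal/mol too low.

Next, the timing of the two bonds to H1. C1-H1 reaches half of its change at 46% of the stretch of the path in which the bonds change, and C4-H1 reaches half of its change at 52% of that stretch. As for the sequence, the blind forecast that C1-H1 would change before C4-H1 along the path has the numbers leaning in its favour: they put C1-H1 ahead, though not by enough on every measure for a firm call.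

Then the number of events along the way: the forecast that the path would run in one stage holds: the path has a single stage.

What remains is to see where H1 stands near the product end of the stretch. 97% into the stretch of the path in which the bonds change, the electronic energy at B3LYP-D3(BJ)/def2-SVP in the gas phase stands at 44.1 kcal/mol above the minimum at the reactant end of the path; C4-H1 is 1.14 Å long (bond order 0.86), C1-H1 is 1.90 Å long (0.04).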